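Start with what is drawn: `[CH:4]#[N+:7][S-:2].N#CC[N:3]=[CH2:6]>>N#CC[N:3]1[CH:4]=[N:7][S:2][CH2:6]1`. In `[CH:4]#[N+:7][S-:2]`, C4 carries a hydrogen, N7 the formal positive charge and S2 the formal negative one. In `FC(F)(F)[C:4]#[N+:7][S-:2]`, the same C4 carries a trifluoromethyl group. The partner in both reactions is `N#CC[N:3]=[CH2:6]`: N3 is bonded to a carbon that holds the cyano group, and C6 is a methylene end. Two bonds form, C4-N3 and S2-C6, while N3-C6 drops to a single bond and C4-N7 from a triple to a double bond. The varied group sits directly on C4, an atom that gains a bond. S2, the atom that gains the other new bond, lies beyond N7.

What has to be known? Does a group on C4 alter the barrier at all? If it does, does anything change at the transition state around C4 alone, or at S2 as well? And where does each reaction end?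

A sceptic asks for the barriers at the outset. What follows is electronic energy at ωB97M-V/def2-TZVP on geometries from B3LYP-D3(BJ)/def2-SVP in the gas phase wherever nothing else is named, with each barrier counted from the separated molecules. From the hydrogen member to the trifluoromethyl member the barrier in electronic energy above the separated molecules at ωB97M-V/def2-TZVP//B3LYP-D3(BJ)/def2-SVP in the gas phase goes down by 1.7 kcal/mol, from 2.3 kcal/mol to 0.6 kcal/mol.

That number names no place in the molecule, and the transition states have to be examined member by member. For them, the bond orders are of Wiberg's kind, in the IAO basis and the charges are IAO charges, at B3LYP-D3(BJ)/def2-SVP. The bond to ask about is C4-N3, on the atom that bears the group, and then S2-C6: how far has each come in the two members? The two members are about the same in the share of its change in bond order that C4-N3 has made, the share of its change in bond order that S2-C6 has made, the charge on N3 and the charge on C6, all at the transition state. Within the hydrogen member, how do the two new bonds stand to each other? At the transition state of the hydrogen member, C4-N3 and S2-C6 are about equally far along. And where on the path do the transition states lie? The transition state is early in both members.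

What charge sits on C4, the atom bearing the group? The charge on C4 at the transition state of the trifluoromethyl member, 0.08 e, is more positive than that at the transition state of the hydrogen member, 0.01 e. And on S2, at the other new bond? The charge on S2 at the transition state of the hydrogen member, -0.05 e, is more negative than that at the transition state of the trifluoromethyl member, -0.01 e.

The end of the step lies at the products, `N#CCN1C=NSC1` and `N#CCN1CSN=C1C(F)(F)F`: the reaction energy in electronic energy between the separate, relaxed molecules of the two sides at ωB97M-V/def2-TZVP//B3LYP-D3(BJ)/def2-SVP in the gas phase for the trifluoromethyl member, -57.3 kcal/mol, is lower than that for the hydrogen member, -51.0 kcal/mol. One check remains, on the barrier once more: the barrier in electronic energy above the separated molecules at B3LYP-D3(BJ)/def2-SVP in the gas phase for the hydrogen member, -1.7 kcal/mol, is higher than that for the trifluoromethyl member, -4.1 kcal/mol.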